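`C1CC[CH:7]=[N+:8]([O-:6])C1.FC(F)(F)OC[C:9]#[CH:3]`

Bonds to make: C7-C9 and O6-C3, two new ones, each joining an atom of one molecule to an atom of the other. Bonds to break outright: none in the drawing. C7-N8 drops to a single bond, and C9-C3 goes from a triple bond to a double bond, with the same two atoms still linked. The reaction as drawn: `C1CC[CH:7]=[N+:8]([O-:6])C1.FC(F)(F)OC[C:9]#[CH:3]>>FC(F)(F)OC[C:9]1=[CH:3][O:6][N:8]2CCCC[C@@H:7]21`.

On the left, `[O-:6][N+:8]1=[CH:7]CCCC1` is a six-membered ring with one nitrogen. That nitrogen is N8, with a formal plus charge. O6 hangs on N8 and carries a formal minus charge, and C7 is the ring carbon double-bonded to N8, with one hydrogen on it. The partner `[CH:3]#[C:9]COC(F)(F)F` is a terminal alkyne: C3 carries the hydrogen, and C9 carries a methylene whose oxygen leads on to the trifluoromethyl group. The labels fix the pairing: C3 goes to O6, and C9, the carbon with the side chain, goes to C7. The product `FC(F)(F)OC[C:9]1=[CH:3][O:6][N:8]2CCCC[C@H:7]12` holds a five-membered ring fused to the six-membered one. Walking round the new ring gives C7, C9, C3, O6, N8. Both formal charges are gone, and C7 keeps its hydrogen and is a stereocentre as drawn.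

The step drawn here, read from left to right, is a 1,3-dipolar cycloaddition of a nitrone to an alkyne.

Now the path itself. Unless something else is named, barriers are counted from the complex of the two partners and given in electronic energy, in the gas phase, at B3LYP-D3(BJ)/def2-SVP. Bond orders are Wiberg bond orders in the IAO basis and charges are IAO charges.

Two contacts to watch are C7-C9 and O6-C3; in the calculation, once 2% of the stretch of the path in which the bonds change lies behind, the electronic energy at B3LYP-D3(BJ)/def2-SVP in the gas phase has come to 7.0 kcal/mol above the complex of the two partners; C7-C9 measures 2.85 Å (bond order 0.05), O6-C3 measures 2.39 Å (0.09).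

Where does the transition state lie? The transition state comes at 43% of the stretch of the path in which the bonds change.

What do C7-C9 and O6-C3 measure at that point? Once 43% of the stretch of the path in which the bonds change lies behind, the electronic energy at B3LYP-D3(BJ)/def2-SVP in the gas phase has come to 15.9 kcal/mol above the complex of the two partners; C7-C9 measures 2.36 Å (bond order 0.28), O6-C3 measures 1.89 Å (0.44).

How far have the bond changes come there? Judged by how far the bond changes have come at the transition state, 34% on average (under 40% early, over 60% late), the transition state is early; the per cent of the stretch says where it lies on the way, which is another measure.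

Along the path the bonds change in one stage.

How high is the barrier? The calculation gives a 15.9 kcal/mol barrier at B3LYP-D3(BJ)/def2-SVP in the gas phase, in electronic energy, above the complex of the two partners, set beside an 18.7 kcal/mol barrier at ωB97M-V/def2-TZVP//B3LYP-D3(BJ)/def2-SVP in the gas phase, in electronic energy, above the complex of the two partners.

Back at C7-C9 and O6-C3, I find that once 73% of the stretch of the path in which the bonds change lies behind, the electronic energy at B3LYP-D3(BJ)/def2-SVP in the gas phase has come to 0.1 kcal/mol below the complex of the two partners; C7-C9 measures 2.01 Å (bond order 0.69), O6-C3 measures 1.52 Å (0.88). From the point at 73% of that stretch the energy has 39.9 kcal/mol yet to fall to the minimum at the product end of the path. The step as a whole comes to a -40.0 kcal/mol reaction energy at B3LYP-D3(BJ)/def2-SVP in the gas phase, in electronic energy, between the minima at the two ends of the path.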